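On seeing the two molecules, the forecaster thought of a cycloaddition in which the furan ring would supply four carbons and the alkene two. To keep names straight: partner A is `Br[c:3]1[cH:7][cH:6][cH:9]o1`, which bears C3, C6, C7 and C9, and partner B is `[CH2:4]=[CH:8]/C(N)=[O+]/[B-](F)(F)F`, which bears C4 and C8. As drawn, C3-C4 forms and C9-C8 forms, the ring oxygen ends up as a bridge in the bicyclic product, and C3 keeps its bromine.

What would one have to know to guess the geometry of the saddle point? The forecaster reasoned that the boron group on the carbonyl oxygen would pull electron density out of the alkene mainly at the terminal carbon C4. It reasoned that C4 should therefore be the carbon bonded most at the transition state, while C8 should trail. The forecaster judged C3 a less willing partner than C9, since bromine was thought to withdraw inductively. It expected this pairing to make the transition state somewhat later. The forecaster concluded that the polarization of the alkene should still decide the geometry, so that C3-C4 would be the shorter contact and C9-C8 would be clearly longer. For the barrier, the forecaster assumed an entropic cost for organizing two partners into a ring, and it expected the exo, s-cis arrangement with boron anti to keep the barrier moderate. With one bond expected to be advanced and the other not, and with the furan expected to give up stabilization, the forecaster pictured a central transition state.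

Now to what can be checked. The reacting atoms form a ring of six at the saddle point, and the first question is how close C3 and C4 have come. The optimised structure has C3-C4 at 1.87 Å at the transition state. On that distance, the forecast of 2.15 Å for C3-C4 was 0.28 Å too long. How does the other contact stand? The same geometry shows C9-C8 at 2.53 Å. The forecast of 2.55 Å for C9-C8 was 0.02 Å too long, which counts as a hit. For reference, the path ends with C3-C4 at 1.56 Å at the product end of the path and C9-C8 at 1.60 Å.

Lengths alone do not say how much bonding there is, and a second measure is needed. A word on definitions: the charges are IAO charges and the bond orders are of Wiberg's kind, in the IAO basis, at B3LYP-D3(BJ)/def2-SVP. By that measure, the bond order of C3-C4 at the transition state, 0.59, is larger than that of C9-C8, 0.22. Set against the product values, C3-C4 has covered 61% of the way to its product bond order at the transition state, and C9-C8 has covered 25% of the way to its product bond order. What of the pair as a whole? In the calculation, on average the two forming bonds stand at 43% of their change in bond order. As to where the saddle point lies between the two ends, the blind forecast that the transition state would be central holds: the saddle point is central.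

Which way does charge move between the partners? The frontier orbitals give a first answer: the gap from the HOMO of partner A to the LUMO of partner B at B3LYP-D3(BJ)/def2-SVP, 3.8 eV, is smaller than the gap from the HOMO of partner B to the LUMO of partner A at B3LYP-D3(BJ)/def2-SVP, 8.7 eV. At the saddle point itself, partner A has given up 0.27 e of charge at the transition state.

The remaining question is how high the climb is, and that needs a convention. Throughout, the level is ωB97M-V/def2-TZVP//B3LYP-D3(BJ)/def2-SVP in the gas phase and the energies are given in free energy (low modes after Grimme, 1 M), unless something else is named; a barrier is counted from the complex of the two partners. What does it cost to bend each partner into shape? The calculation finds that the electronic distortion energy of partner B at B3LYP-D3(BJ)/def2-SVP in the gas phase, 16.0 kcal/mol, is smaller than that of partner A, 19.9 kcal/mol. Set against these costs is an electronic interaction energy of -26.2 kcal/mol between the two distorted partners at the transition state at B3LYP-D3(BJ)/def2-SVP in the gas phase. The end of the path is reached with a reaction energy of -2.5 kcal/mol in free energy (low modes after Grimme, 1 M) between the minima at the two ends of the path at ωB97M-V/def2-TZVP//B3LYP-D3(BJ)/def2-SVP in the gas phase. The climb itself comes out as a 24.8 kcal/mol barrier in free energy (low modes after Grimme, 1 M) above the complex of the two partners at ωB97M-V/def2-TZVP//B3LYP-D3(BJ)/def2-SVP in the gas phase. Against this value, the blind forecast of 20.5 kcal/mol for the barrier in free energy (low modes after Grimme, 1 M) above the complex of the two partners at ωB97M-V/def2-TZVP//B3LYP-D3(BJ)/def2-SVP in the gas phase was 4.3 kcal/mol too low. The transition state computed for this step is the exo one.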